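`O=[CH:9][CH2:2][CH2:3][CH3:4]`

On the left of the drawing stands butanal, an open chain with an aldehyde group at C9, a methylene group at C2 right next to it, a second methylene group at C3, and a methyl group at C4 on the far end. The reaction as drawn is `O=[CH:9][CH2:2][CH2:3][CH3:4]>>[CH2:2]=[CH2:3].O=[CH:9][CH3:4]`. In this step, as in every member of its class, a carbon-carbon bond forms, two carbon-carbon bonds break and a carbon-carbon single bond becomes a double bond; the members are steps that start from one molecule, all from two public data sets and recomputed here. For the class it counts which bonds change and which of them share an atom, nothing else in the molecule; no member has more than 10 non-hydrogen atoms. The starting material is one neutral molecule with four carbons in a row and no ring. C9 bears the aldehyde oxygen, through a double bond, and one hydrogen. C2 and C3 each bear two hydrogens, and C4 bears three. The chain is cut in two places: C2-C9 breaks, which parts the aldehyde carbon from its methylene neighbour, and C3-C4 breaks, which parts the methyl carbon from the other methylene carbon. In the same step C4-C9 forms, a new bond that joins the two ends of the old chain, and C2-C3 rises to a double bond. At the saddle point the reacting atoms form a ring of four atoms, running from C9 through C2 and C3 to C4. Two neutral molecules result: ethene, made of the two methylene carbons and new in its double bond, and acetaldehyde, whose aldehyde carbon now bears the methyl group. One level throughout, B3LYP-D3(BJ)/def2-SVP, geometries and harmonic frequencies included; 298.15 K, an ideal gas at 1 atm; in this class one molecule passes through the saddle point; each barrier is taken from the minimum at the reactant end of the path. A Gibbs free energy of activation adds to the electronic barrier the changes in zero-point energy, thermal enthalpy and, times minus the temperature, entropy. The electronic barrier of this step, 96.3 kcal/mol, becomes 94.0 kcal/mol in free energy: the correction amounts to -2.3 kcal/mol. 406 of this class's steps give a median correction of -2.1 kcal/mol; their middle four fifths span -3.5 kcal/mol to -1.0 kcal/mol; the step told here lies inside that range. With only the electronic barrier of a further step in hand: take off 2.1 kcal/mol, keep 1.4 kcal/mol as margin; at least four of five counted steps lay inside. For this step the median correction gives 94.2 kcal/mol, the computed barrier 94.0 kcal/mol: a gap of 0.2 kcal/mol, inside the margin.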